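`Br/[CH:3]=[CH:5]/[CH:9]=[CH2:4].FC(F)[CH:8]=[O:2]`

Bromine sits on C3, one end of the four-carbon chain of `Br/[CH:3]=[CH:5]/[CH:9]=[CH2:4]`, and the other end, C4, bears hydrogens alone. In `FC(F)[CH:8]=[O:2]` a difluoromethyl group sits on C8, the carbonyl carbon, with O2 as its double-bonded partner. The step as drawn is `Br/[CH:3]=[CH:5]/[CH:9]=[CH2:4].FC(F)[CH:8]=[O:2]>>FC(F)[C@@H:8]1[CH2:4][CH:9]=[CH:5][C@H:3](Br)[O:2]1`. The step drawn here, read from left to right, is a hetero-Diels-Alder reaction of a diene with a heterodienophile. Two bonds form, C4-C8 and C3-O2, and C8-O2 drops to a single bond. C9-C5 rises to a double bond, while C3-C5 and C4-C9 drop to single bonds. The product carries a six-membered ring that holds O2, with bromine on C3 at one side of that oxygen and the difluoromethyl group on C8 at the other.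

The forecaster reasoned that the difluoromethyl group would make the carbonyl a good electrophilic partner. It reasoned that a carbonyl partner facing a simple diene should have to pay for activation, and it thought the fluorines would reduce that price somewhat. For the overall energy the forecaster expected a release, since two pi bonds would become two sigma bonds. It argued that the strong carbon-oxygen pi bond and the constraints of closing a ring would temper that release.

What remains is to ask how high the saddle point stands, and in which kind of energy. Here the level is ωB97M-V/def2-TZVP//B3LYP-D3(BJ)/def2-SVP in the gas phase, energies are told in electronic energy and a barrier is measured from the separated molecules, save where something else is named. On that footing the calculation arrives at a barrier of 18.4 kcal/mol at ωB97M-V/def2-TZVP//B3LYP-D3(BJ)/def2-SVP in the gas phase, in electronic energy, above the separated molecules. The blind forecast of 21.0 kcal/mol for the barrier in electronic energy above the separated molecules at ωB97M-V/def2-TZVP//B3LYP-D3(BJ)/def2-SVP in the gas phase came out 2.6 kcal/mol too high.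

The next question is what the vibrations do to that figure. Zero-point energy is the vibrational energy that a molecule retains even in its lowest state. Including it yields a barrier of 20.6 kcal/mol at ωB97M-V/def2-TZVP//B3LYP-D3(BJ)/def2-SVP in the gas phase, in electronic energy with zero-point energy, above the separated molecules. The enthalpy stands at a barrier of 19.5 kcal/mol at ωB97M-V/def2-TZVP//B3LYP-D3(BJ)/def2-SVP in the gas phase, in enthalpy, above the separated molecules. Free energy brings the figure to a barrier of 34.2 kcal/mol at ωB97M-V/def2-TZVP//B3LYP-D3(BJ)/def2-SVP in the gas phase, in free energy (harmonic, 1 atm), above the separated molecules. Grimme's treatment of the low modes yields a barrier of 34.7 kcal/mol at ωB97M-V/def2-TZVP//B3LYP-D3(BJ)/def2-SVP in the gas phase, in free energy (low modes after Grimme, 1 atm), above the separated molecules. Changing the standard state leaves a barrier of 32.3 kcal/mol at ωB97M-V/def2-TZVP//B3LYP-D3(BJ)/def2-SVP in the gas phase, in free energy (harmonic, 1 M), above the separated molecules and a barrier of 32.8 kcal/mol at ωB97M-V/def2-TZVP//B3LYP-D3(BJ)/def2-SVP in the gas phase, in free energy (low modes after Grimme, 1 M), above the separated molecules.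

The count can also begin at another point of the path. From there the electronic climb comes out as a barrier of 18.5 kcal/mol at ωB97M-V/def2-TZVP//B3LYP-D3(BJ)/def2-SVP in the gas phase, in electronic energy, above the complex of the two partners. The same start in free energy carries a barrier of 22.8 kcal/mol at ωB97M-V/def2-TZVP//B3LYP-D3(BJ)/def2-SVP in the gas phase, in free energy (harmonic, 1 atm), above the complex of the two partners.

The step has a reaction energy of -35.5 kcal/mol at ωB97M-V/def2-TZVP//B3LYP-D3(BJ)/def2-SVP in the gas phase, in electronic energy, between the minima at the two ends of the path. The relaxed molecules show a reaction energy of -35.5 kcal/mol at ωB97M-V/def2-TZVP//B3LYP-D3(BJ)/def2-SVP in the gas phase, in electronic energy, between the separate, relaxed molecules of the two sides. The two minima also show a reaction energy of -35.0 kcal/mol at B3LYP-D3(BJ)/def2-SVP in the gas phase, in electronic energy, between the minima at the two ends of the path. The blind forecast of -20.0 kcal/mol for the reaction energy in electronic energy between the separate, relaxed molecules of the two sides at ωB97M-V/def2-TZVP//B3LYP-D3(BJ)/def2-SVP in the gas phase came out 15.5 kcal/mol too high.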